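Let me write the step down: `C1CC([C:7]2([N+:1](=[O:9])[O-:3])CCCC[CH2:6]2)C1>>[O:9]=[N:1][OH:3].C1CC([C:7]2=[CH:6]CCCC2)C1`. H6-O3 has to form. H6-C6 has to break, and so does C7-N1. Those three I keep in view.

Now I read the atoms. C7 is a carbon of the six-membered ring. It carries the nitro group and a four-membered ring. C6 is its neighbour in the six-membered ring, and C6 bears H6. O3 is an oxygen of the nitro group, bonded to N1. So H6 goes from carbon to oxygen, and the nitro group leaves C7. C6-C7 rises to a double bond. One molecule goes in and two come out: `C1=C(C2CCC2)CCCC1` and `O=NO`. I commit to that reading before any energy enters.

As drawn, from left to right, this step is a five-centre loss of nitrous acid from a nitroalkane.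

Now the open questions. How high is the saddle point between these two ends? Is there one number for that height? Does it stay put when the method changes?

I fix my terms before I quote anything: here the level is ωB97M-V/def2-TZVP//B3LYP-D3(BJ)/def2-SVP in the gas phase, energies are told in electronic energy and a barrier is measured from the reactant at its lowest located minimum, save where something else is named. The step has a barrier of 48.8 kcal/mol at ωB97M-V/def2-TZVP//B3LYP-D3(BJ)/def2-SVP in the gas phase, in electronic energy, above the reactant at its lowest located minimum.

Next I keep the structures as they are and change only the method that supplies the energy. One set of structures, the saddle point and the minima on both sides as optimised at B3LYP-D3(BJ)/def2-SVP, gives a barrier in electronic energy above the reactant at its lowest located minimum in the gas phase of 46.6 kcal/mol at B3LYP-D3(BJ)/def2-SVP, 43.1 kcal/mol at B3LYP-D3(BJ)/def2-TZVP, 46.7 kcal/mol at PBE0-D3(BJ)/def2-TZVP and 48.8 kcal/mol at ωB97M-V/def2-TZVP.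

Now I set two of these against the level that built the geometries, one at a time. From B3LYP-D3(BJ)/def2-SVP to B3LYP-D3(BJ)/def2-TZVP//B3LYP-D3(BJ)/def2-SVP the barrier, counted from the reactant at its lowest located minimum, falls by 3.5 kcal/mol; both barriers are in electronic energy in the gas phase. Then the second comparison: from B3LYP-D3(BJ)/def2-SVP to PBE0-D3(BJ)/def2-TZVP//B3LYP-D3(BJ)/def2-SVP the barrier, counted from the reactant at its lowest located minimum, moves by 0.1 kcal/mol: the two values count as about the same; both barriers are in electronic energy in the gas phase.

That leaves the other end of the path. Where does the step lead?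

The path closes with a 14.4 kcal/mol reaction energy at ωB97M-V/def2-TZVP//B3LYP-D3(BJ)/def2-SVP in the gas phase, in electronic energy, between the minima at the two ends of the path. I also note a 16.9 kcal/mol reaction energy at B3LYP-D3(BJ)/def2-SVP in the gas phase, in electronic energy, between the minima at the two ends of the path.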